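`C[C@H:9]1[O:4][C:8](=O)[CH2:7][CH:1]=[C:2]1c1cccc(C#N)c1`

The question: how high is the barrier for the step below at each of five levels of theory, and how far does each level stand from the level at which the geometry was found?

The six-membered ring of the reactant runs through C9, O4, C8, C7, C1 and C2. C9 carries a methyl group and is bonded to O4. C8 is a carbonyl carbon between O4 and the methylene carbon C7. C1 is joined to C7 and stands in a double bond to C2. C2, next to C9, carries a phenyl ring with a cyano group in the meta position.

The step as drawn is `C[C@H:9]1[O:4][C:8](=O)[CH2:7][CH:1]=[C:2]1c1cccc(C#N)c1>>C/[CH:9]=[C:2](\c1cccc(C#N)c1)[CH:1]=[CH2:7].O=[C:8]=[O:4]`.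

As drawn, from left to right, this step is a retro-hetero-Diels-Alder loss of carbon dioxide from a 3,6-dihydro-2-pyranone to a diene.

Two bonds break, C7-C8 and C9-O4, so the ring opens and carbon dioxide leaves with C8 and O4. C1-C2 drops to a single bond. C7-C1 rises to a double bond, C2-C9 rises to a double bond, and O4-C8 rises to a double bond.

The saddle point and the minima on both sides were optimised at B3LYP-D3(BJ)/def2-SVP in the gas phase, and every other level is a single point on those geometries. What barrier does each level give? What reaction energy? How far does each single point stand from the geometry's own level?

For the energies of this answer, energies are given in electronic energy at B3LYP-D3(BJ)/def2-SVP in the gas phase, unless something else is named, and a barrier is counted from the reactant at its lowest located minimum. The single points are taken in this order: the same functional with another basis set, then two other functionals with the same basis set, then one further functional with another basis set.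

The calculation finds a barrier in electronic energy above the reactant at its lowest located minimum at B3LYP-D3(BJ)/def2-SVP in the gas phase that comes to 37.1 kcal/mol. The first single point yields a barrier in electronic energy above the reactant at its lowest located minimum at B3LYP-D3(BJ)/6-31G(d)//B3LYP-D3(BJ)/def2-SVP in the gas phase that comes to 36.4 kcal/mol. The second returns a barrier in electronic energy above the reactant at its lowest located minimum at PBE0-D3(BJ)/def2-SVP//B3LYP-D3(BJ)/def2-SVP in the gas phase that comes to 42.1 kcal/mol. The third brings a barrier in electronic energy above the reactant at its lowest located minimum at ωB97X-D/def2-SVP//B3LYP-D3(BJ)/def2-SVP in the gas phase that comes to 44.6 kcal/mol. The fourth comes out with a barrier in electronic energy above the reactant at its lowest located minimum at M06-2X/def2-TZVP//B3LYP-D3(BJ)/def2-SVP in the gas phase that comes to 43.8 kcal/mol.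

What separates the two sides of the step, the ring on one and the diene with carbon dioxide on the other? The geometry's own level places there a 3.6 kcal/mol reaction energy in electronic energy between the separate, relaxed molecules of the two sides at B3LYP-D3(BJ)/def2-SVP in the gas phase. The first single point returns a 4.6 kcal/mol reaction energy in electronic energy between the separate, relaxed molecules of the two sides at B3LYP-D3(BJ)/6-31G(d)//B3LYP-D3(BJ)/def2-SVP in the gas phase. Next stands a 10.2 kcal/mol reaction energy in electronic energy between the separate, relaxed molecules of the two sides at PBE0-D3(BJ)/def2-SVP//B3LYP-D3(BJ)/def2-SVP in the gas phase. Then comes a 7.0 kcal/mol reaction energy in electronic energy between the separate, relaxed molecules of the two sides at ωB97X-D/def2-SVP//B3LYP-D3(BJ)/def2-SVP in the gas phase. The series closes with a 2.7 kcal/mol reaction energy in electronic energy between the separate, relaxed molecules of the two sides at M06-2X/def2-TZVP//B3LYP-D3(BJ)/def2-SVP in the gas phase.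

That leaves the distance of each single point from the geometry's own level, in the same order. To begin, in electronic energy in the gas phase, the change from B3LYP-D3(BJ)/def2-SVP to B3LYP-D3(BJ)/6-31G(d)//B3LYP-D3(BJ)/def2-SVP moves the barrier, counted from the reactant at its lowest located minimum, by 0.7 kcal/mol, which counts as about the same. Next, in electronic energy in the gas phase, the change from B3LYP-D3(BJ)/def2-SVP to PBE0-D3(BJ)/def2-SVP//B3LYP-D3(BJ)/def2-SVP raises the barrier, counted from the reactant at its lowest located minimum, by 5.0 kcal/mol. Then, in electronic energy in the gas phase, the change from B3LYP-D3(BJ)/def2-SVP to ωB97X-D/def2-SVP//B3LYP-D3(BJ)/def2-SVP raises the barrier, counted from the reactant at its lowest located minimum, by 7.5 kcal/mol. Finally, in electronic energy in the gas phase, the change from B3LYP-D3(BJ)/def2-SVP to M06-2X/def2-TZVP//B3LYP-D3(BJ)/def2-SVP raises the barrier, counted from the reactant at its lowest located minimum, by 6.7 kcal/mol.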